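On the ylide `C/[N+:2]([CH2-:7])=[CH:4]/C`, N2 carries a methyl group and joins two carbons: C7 is a bare methylene end, and C4 bears a methyl group and one hydrogen. The alkyne `COCC[C:5]#[CH:9]` has a hydrogen on C9 and, on C5, a methylene that carries a methoxymethyl group. In the second member, `c1cc(C[C:5]#[CH:9])co1`, that same methylene carries a 3-furyl group. The reaction of the first member, as drawn, is `C/[N+:2]([CH2-:7])=[CH:4]/C.COCC[C:5]#[CH:9]>>COCC[C:5]1=[CH:9][CH2:7][N:2](C)[C@@H:4]1C`. Two bonds form, C4-C5 and C7-C9, and the product ring holds five atoms: N2, C4, C5, C9 and C7. C4-N2 drops to a single bond, and C5-C9 drops to a double bond. The varied group sits one carbon away from C5 and bonds to no reacting atom.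

From the structures, the forecaster reasoned that the saturated methylene would insulate the group from the triple bond. Either group could then act only by weak induction or by contact with the ylide. The forecaster judged the inductive pull of the two groups to be alike and small. The flat furan ring should lean toward the ylide and pick up some stabilizing contact there. The forecaster concluded that the two barriers would be essentially equal, with the 3-furyl member very slightly lower.

Unless the sentence names something else, read every energy as electronic energy at ωB97M-V/def2-TZVP on geometries from B3LYP-D3(BJ)/def2-SVP in the gas phase and every barrier as measured from the separated molecules. The blind forecast that the two barriers would come out about the same does not hold: the barrier in electronic energy above the separated molecules at ωB97M-V/def2-TZVP//B3LYP-D3(BJ)/def2-SVP in the gas phase for the methoxymethyl member, 2.2 kcal/mol, is higher than that for the 3-furyl member, 0.5 kcal/mol. On the size of the gap, the blind forecast of 0.6 kcal/mol for the gap between the two barriers in electronic energy above the separated molecules at ωB97M-V/def2-TZVP//B3LYP-D3(BJ)/def2-SVP in the gas phase came out 1.1 kcal/mol too small. Between the two members, the barrier in electronic energy above the separated molecules at ωB97M-V/def2-TZVP//B3LYP-D3(BJ)/def2-SVP in the gas phase of the 3-furyl member lies 1.7 kcal/mol below that of the methoxymethyl member.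

At each transition state the reacting atoms form a ring of five atoms. The charges are IAO charges and the bond orders are of Wiberg's kind, in the IAO basis, at B3LYP-D3(BJ)/def2-SVP. The changed group stands one carbon away from C5. The question then goes to C4-C5 and to its partner C7-C9. At the transition state of the methoxymethyl member, C7-C9 and C4-C5 are about equally far along, and at the transition state of the 3-furyl member, C7-C9 and C4-C5 are about equally far along. Along the path, the transition state is early in both members. Set side by side, the two members are about the same in the share of its change in bond order that C4-C5 has made, the share of its change in bond order that C7-C9 has made, the charge on C4, the charge on C7, the charge on C5 and the charge on C9, all at the transition state.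

The step ends in the ring products `COCCC1=CCN(C)[C@@H]1C` and `C[C@H]1C(Cc2ccoc2)=CCN1C`. For these two products, the reaction energy in electronic energy between the separate, relaxed molecules of the two sides at ωB97M-V/def2-TZVP//B3LYP-D3(BJ)/def2-SVP in the gas phase for the 3-furyl member, -86.9 kcal/mol, is lower than that for the methoxymethyl member, -85.1 kcal/mol. Finally, the barrier in electronic energy above the separated molecules at B3LYP-D3(BJ)/def2-SVP in the gas phase for the 3-furyl member, -2.4 kcal/mol, is lower than that for the methoxymethyl member, -0.4 kcal/mol.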